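Two molecules start both paths: the alkyne `COC(=O)OC[C:8]#[CH:3]` and `C[S:5][OH:1]`. In the alkyne, C8 carries the methylene of the carbonate chain and C3 carries one hydrogen. In the other molecule, S5 carries a methyl group and O1, and O1 carries H1. Each path joins S5 to one alkyne carbon and hands H1 from O1 to the other alkyne carbon, while S5 keeps O1. The fork lies in which carbon takes the sulfur.

One path puts sulfur on C8: `COC(=O)OC[C:8]#[CH:3].C[S:5][OH:1]>>COC(=O)OC[C:8](=[CH2:3])[S@@:5](C)=[O:1]`. Here C8-S5 forms, C3-H1 forms and O1-H1 breaks. Its product `[CH2:3]=[C:8](COC(=O)OC)[S@@:5](C)=[O:1]` has C3 as a terminal methylene, and C8 bears both the chain and the sulfur.

The other path puts sulfur on C3: `COC(=O)OC[C:8]#[CH:3].C[S:5][OH:1]>>COC(=O)OC/[CH:8]=[CH:3]/[S@:5](C)=[O:1]`. Here C3-S5 forms, C8-H1 forms and O1-H1 breaks. Its product `COC(=O)OC/[CH:8]=[CH:3]/[S@:5](C)=[O:1]` has C8 bearing the chain and the former H1, and C3 bearing the sulfur and its own hydrogen. In both paths C3-C8 is drawn triple on the left and double on the right, and S5-O1 goes from single to double. What does each transition state look like? What barrier does each path have? Can the barriers separate the two paths?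

Two measures follow the changing bonds at a saddle point, length and bond order. By bond order is meant the Wiberg bond order in the IAO basis, at B3LYP-D3(BJ)/def2-SVP.

Take the path with sulfur on C8. Its optimised transition structure has lengths of 1.48 Å for C3-H1 and 2.34 Å for C8-S5 and 1.14 Å for O1-H1 at the transition state of the sulfur at more substituted carbon path. How far have the two new bonds come in bond order? C3-H1 stands at 36% of its change in bond order, and C8-S5 stands at 47% of its change in bond order.

The same questions go to the path with sulfur on C3. Its transition structure has lengths of 1.50 Å for C8-H1 and 2.28 Å for C3-S5 and 1.13 Å for O1-H1 at the transition state of the sulfur at less substituted carbon path. In bond order, C8-H1 stands at 33% of its change in bond order, and C3-S5 stands at 51% of its change in bond order.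

With both structures in hand, the question turns to energy. Unless something else is named, an energy here is an electronic energy at ωB97M-V/def2-TZVP on geometries from B3LYP-D3(BJ)/def2-SVP in the gas phase and a barrier is counted from the separated molecules. Each path now has its barrier, and placed side by side, the barrier in electronic energy above the separated molecules at ωB97M-V/def2-TZVP//B3LYP-D3(BJ)/def2-SVP in the gas phase on the sulfur at less substituted carbon path, 11.0 kcal/mol, and that on the sulfur at more substituted carbon path, 10.7 kcal/mol, are about the same. As a gap, the barrier in electronic energy above the separated molecules at ωB97M-V/def2-TZVP//B3LYP-D3(BJ)/def2-SVP in the gas phase of the sulfur at more substituted carbon path and that of the sulfur at less substituted carbon path lie 0.3 kcal/mol apart, which counts as about the same. On the question put at the fork, the sulfur at more substituted carbon path and the sulfur at less substituted carbon path lie too close to name a winner.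

What do the two transition states share? The transition state is early in both paths. The two paths are about the same in the O1-H1 distance and the share of its change in bond order that O1-H1 has made, all at the transition state.

Next comes the state of the bonds within each saddle point. On the path with sulfur on C8, the question is whether the hydrogen keeps pace across its old and its new bond. C3-H1 and O1-H1 are about equally far along at the transition state of the sulfur at more substituted carbon path.

On the path with sulfur on C3, three pairs of bonds can be set against one another. At the transition state of the sulfur at less substituted carbon path, O1-H1 and C8-H1 are about equally far along. At the transition state of the sulfur at less substituted carbon path, C8-H1 is less advanced than C3-S5. At the transition state of the sulfur at less substituted carbon path, C3-S5 is further along than O1-H1.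

Where do the paths end? Both run from the same molecules to the two products drawn above, and the reaction energy in electronic energy between the separate, relaxed molecules of the two sides at ωB97M-V/def2-TZVP//B3LYP-D3(BJ)/def2-SVP in the gas phase on the sulfur at less substituted carbon path, -33.4 kcal/mol, and that on the sulfur at more substituted carbon path, -34.0 kcal/mol, are about the same.

One pair of barriers remains: the barrier in electronic energy above the separated molecules at B3LYP-D3(BJ)/def2-SVP in the gas phase on the sulfur at less substituted carbon path, 5.3 kcal/mol, and that on the sulfur at more substituted carbon path, 4.4 kcal/mol, are about the same.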